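We begin at the reactant end of the path, with the structures as drawn on the board. The reaction is `CS(=O)(=O)[N:8]=[N+:9]=[N-:2].CO[C:6]#[CH:1]>>CO[c:6]1[n:8](S(C)(=O)=O)[n:9][n:2][cH:1]1`. The step drawn here, read from left to right, is a 1,3-dipolar cycloaddition of an azide to an alkyne.

Let us take the azide first. In `CS(=O)(=O)[N:8]=[N+:9]=[N-:2]` a chain of three nitrogens runs from N8 through N9 to N2. N8 carries the sulfur of the methanesulfonyl group, N9 has the formal positive charge, and N2, at the open end of the chain, has the formal negative charge. In the alkyne, `CO[C:6]#[CH:1]`, C6 bears the methoxy group, C1 bears the one hydrogen, and the triple bond joins the two carbons.

Now we draw the new connections. Two bonds form, N8-C6 and N2-C1. N8 goes to the carbon with the methoxy group and N2 goes to the carbon with the hydrogen, so a ring closes. In `CO[c:6]1[n:8](S(C)(=O)=O)[n:9][n:2][cH:1]1` that ring has five atoms, C6, C1, N2, N9 and N8, with the sulfonyl group on N8 and the methoxy group on C6. The drawing gives us the bonds and leaves the path open.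

To follow the path we need two conventions. What follows is electronic energy at B3LYP-D3(BJ)/def2-SVP in the gas phase, with each barrier counted from the complex of the two partners, wherever nothing else is named. Bond orders are Wiberg bond orders in the IAO basis.

Where does the transition state lie? The transition state comes at 24% of the stretch of the path in which the bonds change. We read N2-C1 and N8-C6 at that spot. 24% of the way along the stretch of the path in which the bonds change, the electronic energy at B3LYP-D3(BJ)/def2-SVP in the gas phase lies 13.8 kcal/mol above the complex of the two partners; N8-C6 measures 2.55 Å (bond order 0.13), N2-C1 measures 2.01 Å (0.38). For the climb, the calculation gives a barrier of 13.8 kcal/mol above the complex of the two partners, in electronic energy at B3LYP-D3(BJ)/def2-SVP in the gas phase. Beside it we set a barrier of 19.7 kcal/mol above the complex of the two partners, in electronic energy at ωB97M-V/def2-TZVP//B3LYP-D3(BJ)/def2-SVP in the gas phase.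

How far have the bond changes come at this saddle point? Judged by how far the bond changes have come at the transition state, 20% on average (under 40% early, over 60% late), the transition state is early; the per cent of the stretch says where it lies on the way, which is another measure. Which of the two new bonds has come further there? At the transition state, N2-C1 is further along than N8-C6.

And along the whole stretch, do N2-C1 and N8-C6 change together or one after the other? Along the path N2-C1 changes before N8-C6. We can place each bond on the stretch: N2-C1 is half changed at 38% of the stretch of the path in which the bonds change, and N8-C6 is half changed at 69% of that stretch. Along the path the bonds change in one stage.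

Now we look again at N8-C6 and N2-C1, at a second point of the path. 49% of the way along the stretch of the path in which the bonds change, the electronic energy at B3LYP-D3(BJ)/def2-SVP in the gas phase lies 2.8 kcal/mol above the complex of the two partners; N8-C6 measures 2.32 Å (bond order 0.32), N2-C1 measures 1.57 Å (0.91). From the point at 49% of that stretch the energy has 66.6 kcal/mol yet to fall to the minimum at the product end of the path. The step has a -63.8 kcal/mol reaction energy between the minima at the two ends of the path, in electronic energy at B3LYP-D3(BJ)/def2-SVP in the gas phase.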